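`N[CH:2]1[O:3][CH2:1][CH:4]1O`

Which bonds change when this substituted four-membered ring splits into two molecules, what barrier does the calculation give for that at two levels of theory, and what carries over to a next step of its class? An amino group sits on C2 and a hydroxyl group on C4, the two neighbouring ring carbons, in the reaction as drawn: `N[CH:2]1[O:3][CH2:1][CH:4]1O>>N/[CH:2]=[CH:4]\O.[O:3]=[CH2:1]`. Sorted by what happens to the bonds, this step stands with steps that start from one molecule, from two public data sets, recomputed alike, in which likewise a carbon-carbon bond breaks, a carbon-oxygen bond breaks, a carbon-carbon single bond becomes a double bond and a carbon-oxygen single bond becomes a double bond. The sorting looks at the changing bonds and at which of them share an atom, at nothing beyond in the molecule; the members hold up to 9 non-hydrogen atoms. The reactant is an oxetane whose ring runs from C2 through O3, C1 and C4 and back to C2. O3 is the ring oxygen, bonded to C2 and to C1. C2 carries the amino group and one hydrogen, and so bears both nitrogen and oxygen. C4 carries the hydroxyl group and one hydrogen. C1 is the methylene end of the ring and bears no substituent. The ring is cut at two opposite sides: C4-C1 breaks and C2-O3 breaks. C2-C4 rises to a double bond, which gives `N/C=C\O`, with the amino and hydroxyl groups drawn cis across it. C1-O3 rises to a double bond, which gives formaldehyde, `C=O`. At the saddle point the reacting atoms form a ring of four atoms.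

The geometries come from B3LYP-D3(BJ)/def2-SVP; the barriers, electronic energies in the gas phase, count from the minimum at the reactant end of the path. 38.9 kcal/mol at B3LYP/def2-SVP, 38.5 kcal/mol at B3LYP-D3(BJ)/def2-SVP: this step's barrier moves by -0.4 kcal/mol between the two. That move has a median of -0.5 kcal/mol in its class (99 steps computed alike) and runs from -0.8 kcal/mol to -0.2 kcal/mol in eight of ten: this step lies inside that span. What carries over to a next step computed alike is the barrier at B3LYP/def2-SVP plus the class's median, with an allowance of 0.3 kcal/mol, as an estimate of the barrier at B3LYP-D3(BJ)/def2-SVP: of the steps counted, eight of ten or more bear that out. With nothing added this step's barriers at B3LYP/def2-SVP and at B3LYP-D3(BJ)/def2-SVP lie 0.4 kcal/mol apart; adding the median gives 38.4 kcal/mol and leaves 0.1 kcal/mol: within the allowance. This step belongs to the 99 steps counted.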